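How can one ether reach its ketone by two different paths, and what separates them?

Start with the reactant as drawn, `C[C:3](=[CH2:1])[O:9][CH2:8]/[CH:2]=[CH:6]/Oc1ccccc1`. C3 carries a methyl group, a double bond to the methylene end C1, and the oxygen O9. From O9 the chain runs to the methylene carbon C8, then on to C2, which is joined by a double bond to C6. C6 bears the phenoxy group, and that double bond is drawn trans.

Now count along the chain: C1, C3, O9, C8, C2, C6. That makes six atoms, with a double bond at each end and the single bond O9-C8 in the middle. C1 and C6 are not bonded in the reactant.

The change is drawn in full as `C[C:3](=[CH2:1])[O:9][CH2:8]/[CH:2]=[CH:6]/Oc1ccccc1>>C[C:3]([CH2:1][C@H:6](Oc1ccccc1)[CH:2]=[CH2:8])=[O:9]`. C1-C6 forms and O9-C8 breaks. C3-O9 rises to a double bond, giving the ketone, and C8-C2 rises to a double bond, giving the vinyl group on C6. C1-C3 drops to a single bond, and so does C2-C6.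

All of these changes are shared by the two paths, and both paths end in the same structure. What differs is the shape of the ring of six atoms at the transition state. One path goes through a chair, where those atoms lie roughly as in the chair form of cyclohexane. The other goes through a boat, where they lie roughly as in the boat form.

The forecaster reasoned that the whole difference would lie in that ring geometry. The forecaster pictured the six atoms of the chair as staggered, with the two partial bonds well separated. It reasoned that the boat would eclipse the ends of the ring and give a less favourable overlap. The forecaster thought that the methyl group on C3 would mostly cancel between the two shapes. It expected that the phenoxy group on C6 would sit comfortably in the chair and add a small extra cost in the boat. It also reasoned that the oxygen on C6 would soften the boat's penalty somewhat. The forecaster expected that the chair path would have the lower barrier and guessed a size for the gap.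

Unless something else is named, barriers are counted from the reactant at its lowest located minimum and given in electronic energy, in the gas phase, at ωB97M-V/def2-TZVP//B3LYP-D3(BJ)/def2-SVP. The blind forecast that the chair path would have the lower barrier holds: the barrier in electronic energy above the reactant at its lowest located minimum at ωB97M-V/def2-TZVP//B3LYP-D3(BJ)/def2-SVP in the gas phase on the chair path, 31.4 kcal/mol, is lower than that on the boat path, 33.9 kcal/mol. As for the size of the gap, the blind forecast of 5.0 kcal/mol for the gap by which the chair path would lie below the other, both barriers taken in electronic energy above the reactant at its lowest located minimum at ωB97M-V/def2-TZVP//B3LYP-D3(BJ)/def2-SVP in the gas phase, came out 2.5 kcal/mol too large.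

Side by side, the barrier in electronic energy above the reactant at its lowest located minimum at ωB97M-V/def2-TZVP//B3LYP-D3(BJ)/def2-SVP in the gas phase of the boat path lies 2.5 kcal/mol above that of the chair path, and the chair path is favoured over the boat path, of the paths computed.

Both paths close on one product, where the reaction energy in electronic energy between the reactant and the product, each at its lowest located minimum at ωB97M-V/def2-TZVP//B3LYP-D3(BJ)/def2-SVP in the gas phase on the chair path, -19.4 kcal/mol, and that on the boat path, -19.4 kcal/mol, are about the same.

What about the transition states themselves? To compare them we need a measure of how far each bond has changed, and bond orders are Wiberg bond orders in the IAO basis, at B3LYP-D3(BJ)/def2-SVP. The transition state is central in both paths. Measured in those terms, the two paths are about the same in the mean share of their change in bond order that the two forming and breaking bonds have made, the share of its change in bond order that C1-C6 has made and the share of its change in bond order that O9-C8 has made, all at the transition state.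

Inside each saddle point, the bond that forms and the bond that breaks can be set against each other: at the chair transition state, O9-C8 is further along than C1-C6, and at the boat transition state, C1-C6 is less advanced than O9-C8. The two saddle points can also be compared on one figure: the synchronicity at the boat transition state, 0.61, is smaller than that at the chair transition state, 0.67.

A second pair of barriers completes the answer: the barrier in electronic energy above the reactant at its lowest located minimum at B3LYP-D3(BJ)/def2-SVP in the gas phase on the chair path, 25.8 kcal/mol, is lower than that on the boat path, 27.8 kcal/mol.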